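The question is what barrier the step `C/C=[C:1](/O)[O:3]/[CH:2]=[N:4]/N>>C/C=[C:1](/O)[N:4](N)[CH:2]=[O:3]` has in two kinds of calculation, where that step stands among its like, and what allowance a next step of the kind needs. As drawn, C1 of `C/C=[C:1](/O)[O:3]/[CH:2]=[N:4]/N` bears a hydroxyl group and O3, and it has a double bond to a carbon that carries a methyl group and one hydrogen. C2 stands between O3 and N4 with one hydrogen of its own, and N4 carries an amino group beside its double bond to C2. Sorted by what happens to the bonds, this step stands with steps that start from one molecule, from two public data sets, recomputed alike, in which likewise a carbon-nitrogen bond forms, a carbon-oxygen bond breaks, a carbon-oxygen single bond becomes a double bond and a carbon-nitrogen double bond becomes a single bond. The sorting looks at the changing bonds and at which of them share an atom, at nothing beyond in the molecule; the members hold up to 9 non-hydrogen atoms. The reactant is an open chain in which O3 links an enol carbon, C1, to the carbon of a hydrazone unit, C2. The C1-N4 bond forms and the C1-O3 bond breaks. C2-O3 rises to a double bond, and C2-N4 drops to a single bond. At the saddle point C1, O3, C2 and N4 form a ring of four atoms. New in the product `C/C=[C:1](/O)[N:4](N)[CH:2]=[O:3]` is the C1-N4 bond: N4 now bears C1, C2 and the amino group, O3 is bound to C2 alone, and C2 is the carbon of a formyl group. Geometries from B3LYP-D3(BJ)/def2-SVP; on them electronic energies in the gas phase, barriers from the minimum at the reactant end of the path. At M06-2X/def2-TZVP this step's barrier is 56.1 kcal/mol, at ωB97M-V/def2-TZVP 52.6 kcal/mol: a move by -3.5 kcal/mol. Among the 50 steps of its class computed alike the median move is -2.9 kcal/mol; between -4.6 kcal/mol and -2.2 kcal/mol lie eight of ten: this step lies inside that span. For a next step computed alike expect the barrier at ωB97M-V/def2-TZVP within 1.7 kcal/mol of its barrier at M06-2X/def2-TZVP plus the class's median: eight of ten or more of the counted steps lay inside. With nothing added this step's barriers at M06-2X/def2-TZVP and at ωB97M-V/def2-TZVP lie 3.5 kcal/mol apart; the class's median added gives a sum of 53.2 kcal/mol, 0.6 kcal/mol away: within the allowance. This step is one of the 50 steps counted.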